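`C[C:5]1=[CH:9]C[CH:8]=[CH:2]1.CN(C)C(=O)[C:6]#[CH:1]`

Start with a ring, the one to keep in view all through this case: at the saddle point the reacting atoms form a ring of six atoms, C9, C5, C2, C8, C6 and C1. Where do those atoms come from? Read the step as drawn: `C[C:5]1=[CH:9]C[CH:8]=[CH:2]1.CN(C)C(=O)[C:6]#[CH:1]>>CN(C)C(=O)[C:6]1=[CH:1][C@@H:9]2C[C@H:8]1[CH:2]=[C:5]2C`. On the left you have a five-membered ring with a methyl group on C5, double bonds C9-C5 and C2-C8, and a methylene carbon between C9 and C8. Beside it stands an alkyne: C6 carries the dimethylamide group and C1 carries a hydrogen.

Which bonds must change? Two bonds form, C9-C1 and C8-C6. Around the ring, C5-C2 rises to a double bond, C9-C5 drops to a single bond, C2-C8 drops to a single bond, and C1-C6 drops to a double bond. Check this on the product: C5 still holds its methyl group, C6 still holds the dimethylamide group, and the methylene carbon now bridges C9 and C8.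

As drawn, from left to right, this step is a Diels-Alder reaction with an alkyne as the dienophile.

Turning an acyl group about its bond to the alkyne carbon can give more than one saddle point, and only one of them is given here, so its barrier is not shown to be the lowest; a check of eight reactions of amide, aldehyde, trifluoromethyl ketone and diester alkynes (b3lyp-d3bj with def2-svp, up to five starts each) found two to four, the two lowest about the same in height on six, close on two.

Where was the saddle point found? It and the minima on both sides were optimised at B3LYP-D3(BJ)/def2-SVP, and each other level you meet here is a single point on those structures. Two questions stand open for you. How far does each level shift the barrier, and how high is it at each level? What follows is electronic energy at B3LYP-D3(BJ)/def2-SVP in the gas phase, with each barrier counted from the separated molecules, wherever nothing else is named.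

Take the shifts ahead of the barriers themselves. What does the next level do? Set against B3LYP-D3(BJ)/def2-SVP, PBE0-D3(BJ)/def2-SVP//B3LYP-D3(BJ)/def2-SVP lowers the barrier, counted from the separated molecules, by 2.7 kcal/mol; both barriers are in electronic energy in the gas phase. And the level after that? Set against B3LYP-D3(BJ)/def2-SVP, ωB97X-D/def2-SVP//B3LYP-D3(BJ)/def2-SVP raises the barrier, counted from the separated molecules, by 3.9 kcal/mol; both barriers are in electronic energy in the gas phase.

Now for the heights themselves, in the same order. Level after level on the same structures (the saddle point and the minima on both sides, from B3LYP-D3(BJ)/def2-SVP), the barrier in electronic energy above the separated molecules in the gas phase reads 10.5 kcal/mol at B3LYP-D3(BJ)/def2-SVP, 7.8 kcal/mol at PBE0-D3(BJ)/def2-SVP and 14.4 kcal/mol at ωB97X-D/def2-SVP.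

Turn now to the other end of the step. How far does the product lie from the reactants? The calculation gives a -38.0 kcal/mol reaction energy at B3LYP-D3(BJ)/def2-SVP in the gas phase, in electronic energy, between the separate, relaxed molecules of the two sides. Next comes a -48.2 kcal/mol reaction energy at PBE0-D3(BJ)/def2-SVP//B3LYP-D3(BJ)/def2-SVP in the gas phase, in electronic energy, between the separate, relaxed molecules of the two sides. The remaining level brings a -43.6 kcal/mol reaction energy at ωB97X-D/def2-SVP//B3LYP-D3(BJ)/def2-SVP in the gas phase, in electronic energy, between the separate, relaxed molecules of the two sides. Outside that comparison, ωB97M-V/def2-TZVP, which benchmarks usually find more accurate, gives this step a barrier of 16.1 kcal/mol and a reaction energy of -37.6 kcal/mol on the same geometries.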